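`C/[N+:8]([CH2-:2])=[CH:6]\C#N.FC(F)(F)[C:5]#[CH:4]>>C[N:8]1[CH2:2][C:5](C(F)(F)F)=[CH:4][C@H:6]1C#N`

`C/[N+:8]([CH2-:2])=[CH:6]\C#N.CC[C:5]#[CH:4]>>CC[C:5]1=[CH:4][C@@H:6](C#N)[N:8](C)[CH2:2]1`

The pair shown is made of two reactions of a single class: from left to right as drawn, a 1,3-dipolar cycloaddition of an azomethine ylide to an alkyne each time.

The single change between the two: the alkyne carries a trifluoromethyl group in the trifluoromethyl member and an ethyl group in the ethyl member. On the left-hand side of each stand two separate molecules. In the ylide, C2 is a methylene end with a formal minus charge, N8 has a formal plus charge and a methyl group, and C6, double-bonded to N8, has one hydrogen and a cyano group. In the alkyne, C4 has one hydrogen and is triple-bonded to C5. On the right-hand side of each stands one neutral molecule with a five-membered ring of N8, C2, C5, C4 and C6. This side has two new bonds, C6-C4 and C2-C5, which the left-hand side lacks. The triple bond C4-C5 is now drawn double, the double bond between N8 and C6 is drawn single, and the formal charges are gone. The changed group sits directly on C5, an atom whose bonds change, on both sides: on the left on an alkyne carbon, on the right on a ring carbon joined to C2 and double-bonded to C4.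

Two reaction energies within 1.0 kcal/mol of each other are too close to call; otherwise the more negative one is named as the lower; both reaction energies are defined alike: the difference between the separate, relaxed molecules of the two sides, with the left-hand side subtracted; the structures of reactants and products were optimised once, at B3LYP-D3(BJ)/def2-SVP, and both levels use them; the four reaction energies are electronic energies, computed for the gas phase.

The trifluoromethyl member has a reaction energy of -73.3 kcal/mol at B3LYP/def2-SVP, the ethyl member one of -66.4 kcal/mol; the difference comes to 6.9 kcal/mol, and the lower value belongs to the trifluoromethyl member.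

At B3LYP-D3(BJ)/def2-SVP the trifluoromethyl member shows a reaction energy of -79.6 kcal/mol, the ethyl member one of -73.1 kcal/mol; the trifluoromethyl member's reaction energy is the lower of the two, by 6.5 kcal/mol.

Subtracting the trifluoromethyl member's reaction energy from the ethyl member's gives the energy of a formal exchange: the ethyl member's reaction forwards, the trifluoromethyl member's backwards.

The shifts from B3LYP/def2-SVP to B3LYP-D3(BJ)/def2-SVP are -6.3 kcal/mol (the trifluoromethyl member) and -6.7 kcal/mol (the ethyl member): the difference goes from +6.9 kcal/mol to +6.5 kcal/mol, a change of 0.4 kcal/mol.

For 545 pairs from 374 reactions of the class, this change of level shifts a reaction energy by 7.2 kcal/mol and the difference within a pair by 0.6 kcal/mol, median sizes; in eight pairs out of ten the difference changes by at most 1.1 kcal/mol; of 483 pairs with a lower member at B3LYP/def2-SVP, that member is still the lower at B3LYP-D3(BJ)/def2-SVP in 462, the other one in none, and the call is too close in 21; this pair is part of that count.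

Given a further pair from this class, carry the difference at B3LYP/def2-SVP over unchanged; eight times out of ten the difference at B3LYP-D3(BJ)/def2-SVP lies within 1.1 kcal/mol of that; of the 483 ranked pairs the ranking survives in 462; for a single reaction energy the median shift is 7.2 kcal/mol, two times the difference's 0.6 kcal/mol or more; whether either level is right in itself, these counts do not say.

The rule, applied to this pair, misses by 0.4 kcal/mol, within the 1.1 kcal/mol allowed; the trifluoromethyl member stays the lower member, at B3LYP/def2-SVP and at B3LYP-D3(BJ)/def2-SVP.

How often such an estimate holds was counted on some computed cases of the class; for further cases it may hold less often.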